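The question is to follow the step below along its path, from the reactant end to the product end, and to state how high its barrier is, where its transition state lies and whether its bonds change together or one after the other. The step as drawn is `O=[C:7]([N:3]=[N+:9]=[N-:5])[c:6]1cccc(-c2ccccc2Cl)c1>>[N:5]#[N:9].O=[C:7]=[N:3][c:6]1cccc(-c2ccccc2Cl)c1`. The step drawn here, read from left to right, is a Curtius rearrangement.

At the reactant end stands `O=[C:7]([N:3]=[N+:9]=[N-:5])[c:6]1cccc(-c2ccccc2Cl)c1`. C7 is the carbonyl carbon: it carries the oxygen and is bonded to N3 of the azide chain and to C6 of a benzene ring. That ring carries a second benzene ring at the position meta to C6, and the second ring has its chlorine on the carbon next to the link between the rings. The chain runs N3, N9, N5, with a formal positive charge on N9 and a formal negative charge on N5.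

The right side shows `[N:5]#[N:9]` and `O=[C:7]=[N:3][c:6]1cccc(-c2ccccc2Cl)c1`. Reading the two sides against each other, one bond forms and two break: C6-N3 forms, while C6-C7 and N3-N9 break. N3 is the atom to watch, as it loses N9 and gains C6. C7-N3 rises to a double bond. N9-N5, drawn double on the left, is drawn triple on the right, and N9 and N5 leave as a molecule of their own. On the right, N3 is bonded to C6 and to C7, and C7 still carries the oxygen. The chlorine and the bonds of both benzene rings stay as drawn.

For the energies along the path, barriers are counted from the minimum at the reactant end of the path; unless something else is named they are given in electronic energy, in the gas phase, at B3LYP-D3(BJ)/def2-SVP. For the bonds, charges are IAO charges and bond orders are Wiberg bond orders in the IAO basis.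

The bonds to read are C6-N3, C6-C7 and N3-N9. 1% into the stretch of the path in which the bonds change, the electronic energy at B3LYP-D3(BJ)/def2-SVP in the gas phase stands at 16.9 kcal/mol above the minimum at the reactant end of the path; C6-N3 is 2.36 Å long (bond order 0.02), C6-C7 is 1.52 Å long (0.94), N3-N9 is 1.34 Å long (1.33).

How high is the climb? The calculation gives a barrier of 40.9 kcal/mol in electronic energy above the minimum at the reactant end of the path at B3LYP-D3(BJ)/def2-SVP in the gas phase, set beside a barrier of 31.9 kcal/mol in electronic energy above the minimum at the reactant end of the path at ωB97M-V/def2-TZVP//B3LYP-D3(BJ)/def2-SVP in the gas phase.

Where does the transition state lie? The transition state lies at 22% of the stretch of the path in which the bonds change. Judged by how far the bond changes have come, the transition state is early.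

How does N3-N9 stand against C6-N3 and C6-C7 at that point? N3-N9 is further along than C6-N3 at the transition state, and at the transition state, N3-N9 is further along than C6-C7.

Do the bonds change together or one after the other? Along the path N3-N9 changes before C6-N3, and along the path N3-N9 changes before C6-C7.

At what point of the stretch does each bond reach half of its change? N3-N9 reaches half of its change at 17% of the stretch of the path in which the bonds change; C6-N3 reaches half of its change at 43% of that stretch; C6-C7 reaches half of its change at 44% of that stretch. The path has a single stage.

The same three bonds, C6-N3, C6-C7 and N3-N9, are the ones to read once more. 97% into the stretch of the path in which the bonds change, the electronic energy at B3LYP-D3(BJ)/def2-SVP in the gas phase stands at 29.2 kcal/mol below the minimum at the reactant end of the path; C6-N3 is 1.44 Å long (bond order 0.95), C6-C7 is 2.14 Å long (0.05), N3-N9 is 2.70 Å long (0.01). The point at 97% of that stretch is not the path's end: its energy stands 17.0 kcal/mol above the minimum at the product end of the path. For the whole step, the calculation gives a reaction energy of -46.2 kcal/mol in electronic energy between the minima at the two ends of the path at B3LYP-D3(BJ)/def2-SVP in the gas phase. With the geometries unchanged, a better level, ωB97M-V/def2-TZVP, gives this step a reaction energy of -54.4 kcal/mol.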